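In the step `C/[N:8]=[C:2](\C)[O:7][c:4]1ccc(C2CC2)cc1>>C[N:8]([C:2](C)=[O:7])[c:4]1ccc(C2CC2)cc1`, the bond C4-N8 has to be made and the bond C4-O7 has to be broken. C4 is a carbon of the benzene ring: it starts out bound to O7 and ends up bound to N8, so the aryl group passes from oxygen to nitrogen. Two further bonds answer to this shift. O7-C2 rises to a double bond, and C2-N8 drops to a single bond.

The reactant `C/[N:8]=[C:2](\C)[O:7][c:4]1ccc(C2CC2)cc1` is an imidate. Its C2 carries a methyl group, a double bond to N8 and a single bond to O7, and its N8 carries a methyl group of its own. The product `C[C:2](=[O:7])[N:8](C)[c:4]1ccc(C2CC2)cc1` is a tertiary amide. Its C2 keeps the methyl group and bears a double bond to O7, and its N8 is bound to three carbons: C2, C4 and the methyl carbon. Every atom of the reactant is found in the product, so the two are isomers. O7, C2 and N8 form a chain of three atoms, and C4 passes from one end of this chain to the other. The cyclopropyl group, a three-membered ring, stands para to C4 on both sides of the arrow, and none of its bonds changes. The whole change runs over one saddle point between two minima, and the height of that saddle point is the question.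

Each number in a solvent rests on single points at the gas-phase geometries, in electronic energy at B3LYP-D3(BJ)/def2-SVP, and is set against the gas phase; the barrier is counted from the minimum at the reactant end of the path; up to 0.5 kcal/mol counts as about the same. The calculation finds a barrier of 41.7 kcal/mol in the gas phase. With the conductor-like model, acetonitrile lowers the barrier by 2.1 kcal/mol; toluene lowers it by 1.1 kcal/mol. With SMD, acetonitrile lowers the barrier by 2.5 kcal/mol; toluene lowers it by 1.6 kcal/mol. Which of the two continuum models is used, the conductor-like one or SMD, moves the barrier by no more than 0.5 kcal/mol for either solvent. By charge is meant the IAO charge. The labelled atoms are C4, the ring carbon bound to O7 in the reactant and to N8 in the product, O7, the oxygen, C2, the carbon joined to both O7 and N8, and N8, the nitrogen bearing the methyl group; at them C4-N8 forms, C4-O7 breaks, O7-C2 rises to a double bond and C2-N8 drops to a single bond. At the transition state the labelled atoms bear about as much charge, signs aside, as at the reactant end of the path. Take 100 steps computed alike whose labelled atoms bear about as much charge, signs aside, at the transition state: acetonitrile in the conductor-like model lowers the barrier in 46 of them, leaves it about the same in 36 and raises it in 18; this step is among the 46 with the lower barrier; in SMD acetonitrile lowers this step's barrier.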